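Two bonds have to be made in `C/[N+:7]([CH2-:9])=[CH:3]/[C:8](C)=[O:5].N#C[C:2](C#N)=[CH2:6]>>C[N:7]1[CH2:9][CH2:6][C:2](C#N)(C#N)[C@@H:3]1[C:8](C)=[O:5]`, C3-C2 and C9-C6, and none has to be broken outright. The step drawn here, read from left to right, is a 1,3-dipolar cycloaddition of an azomethine ylide to an alkene. The ylide, `[CH2-:9]/[N+:7](C)=[CH:3]\[C:8](C)=[O:5]`, reacts through a chain of three atoms: C9, N7 and C3. C9 is a methylene end with two hydrogens, and it carries the formal negative charge. N7 carries the formal positive charge and a methyl group, and it has a double bond to C3. C3 has one hydrogen and an acetyl group, attached through the ketone carbon C8, which bears O5 and a methyl group. The alkene, `[CH2:6]=[C:2](C#N)C#N`, has two carbons in its double bond: C6, a methylene end with two hydrogens, and C2, which bears both cyano groups and no hydrogen. The new bond C3-C2 joins the ylide carbon with the acetyl group to the alkene carbon with the cyano groups. The new bond C9-C6 joins the two methylene ends. C2-C6 drops to a single bond. The product, `C[C:8](=[O:5])[C@@H:3]1[N:7](C)[CH2:9][CH2:6][C:2]1(C#N)C#N`, has a new five-membered ring made of N7 and four carbons, and it has no formal charges. In that ring, C2 is a quaternary carbon with its two cyano groups, C3 is a stereocentre with its hydrogen and acetyl group, and N7 is a neutral amine nitrogen with three single bonds, one of them to its methyl group. Barriers from the complex of the two partners, in electronic energy, in the gas phase, on geometries optimised at B3LYP-D3(BJ)/def2-SVP. Counted from the separated molecules this step's barrier at M06-2X/def2-TZVP is negative, -7.8 kcal/mol: the two first bind to a complex 12.5 kcal/mol below them, and the saddle point still lies below where they started; so the barriers here count from that complex. At M06-2X/def2-TZVP this step's barrier is 4.7 kcal/mol, at ωB97M-V/def2-TZVP 4.6 kcal/mol: a move by -0.1 kcal/mol. Of its class 308 steps are computed alike: for them that move has a median of -0.3 kcal/mol, and eight of ten lie between -0.6 kcal/mol and +0.2 kcal/mol: this step lies inside that span. A small median move, -0.3 kcal/mol: what counts on a next step of this class computed alike is the allowance, 0.5 kcal/mol around the barrier at M06-2X/def2-TZVP with the median added: it held in eight of ten or more of these steps. On this step itself 4.7 kcal/mol with the median added gives 4.4 kcal/mol, 0.2 kcal/mol from the 4.6 kcal/mol at ωB97M-V/def2-TZVP: within that allowance; without the median added the miss is 0.1 kcal/mol; this step is itself among the 308 steps counted.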